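`COC(=O)[C:3]1=[CH:7][CH:4]=[CH:2]C1.C[CH:1]=[O:8]>>COC(=O)[C@:3]12C[C@H:2]([CH:4]=[CH:7]1)[O:8][C@H:1]2C`

`C[C:3]1=[CH:7][CH:4]=[CH:2]C1.C[CH:1]=[O:8]>>C[C@@:3]12C[C@@H:2]([CH:4]=[CH:7]1)[O:8][C@@H:1]2C`

Read from left to right, both reactions drawn here are of one class: each is a hetero-Diels-Alder reaction of a diene with a heterodienophile.

Both reactions share the same partners in all but one group. Acetaldehyde supplies the carbon-oxygen double bond C1-O8, with a methyl group on C1. The diene is a five-membered carbocycle: C3 and C7 are joined by a double bond, C4 and C2 by another, C7-C4 is the single bond between them, and one methylene carbon links C2 back to C3. Two new bonds form in each reaction, C3-C1 and C2-O8. No bond breaks outright; C3-C7, C4-C2 and C1-O8 each drops to a single bond, and C7-C4 rises to a double bond. The one group that differs stands on C3: the methoxycarbonyl member carries a methoxycarbonyl group there, the methyl member a methyl group. C3 is itself a reacting atom, a terminus of the diene and one end of the new bond C3-C1. Each product is a bicycle: a six-membered ring of C3, C1, O8, C2, C4 and C7 holds the oxygen and the remaining double bond, and the methylene carbon bridges C3 and C2. In both products C3 is a quaternary carbon bearing the varied group.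

One set of geometries, from B3LYP-D3(BJ)/def2-SVP, serves both levels; the kind of energy and the medium stay the same throughout: electronic energy, in the gas phase; gaps of 1.0 kcal/mol or less are left uncalled; the zero of both barriers is the separated molecules. The barriers at B3LYP-D3(BJ)/def2-SVP are 19.3 kcal/mol for the methoxycarbonyl member and 20.1 kcal/mol for the methyl member: 0.8 kcal/mol apart, and so too close to call. At ωB97M-V/def2-TZVP, the methoxycarbonyl member has a barrier of 22.1 kcal/mol and the methyl member one of 23.6 kcal/mol: the two lie 1.5 kcal/mol apart, and the methoxycarbonyl member has the lower barrier. Between B3LYP-D3(BJ)/def2-SVP and ωB97M-V/def2-TZVP the two barriers move by +2.8 kcal/mol (the methoxycarbonyl member) and +3.5 kcal/mol (the methyl member): the gap (the methyl member's barrier less the methoxycarbonyl member's) goes from +0.8 kcal/mol to +1.5 kcal/mol and so moves by 0.7 kcal/mol. Across 509 counted pairs of 516 reactions in this class, the median size of a barrier's move is 5.1 kcal/mol, that of a gap's move 0.5 kcal/mol; 0.9 kcal/mol or less is the move of eight gaps in ten; 357 of the pairs have a gap that is called at B3LYP-D3(BJ)/def2-SVP: at ωB97M-V/def2-TZVP the order is kept in 331 of these, turned round in 1 and too close to call in 25; the count takes in this pair too. Turning to a further pair of the class, the gap at B3LYP-D3(BJ)/def2-SVP carries over to ωB97M-V/def2-TZVP as it is, within 0.9 kcal/mol in eight cases of ten; a barrier by itself moves by 5.1 kcal/mol in the median, at least twice as far as a gap (0.5 kcal/mol); these numbers leave aside how near either level comes to the truth. For this pair the gap's move is 0.7 kcal/mol: within the 0.9 kcal/mol that covers eight cases of ten; and an order that cannot be called at B3LYP-D3(BJ)/def2-SVP is called at ωB97M-V/def2-TZVP: the lower barrier is the methoxycarbonyl member's.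

How often such an estimate holds was counted on some computed cases of the class; for further cases it may hold less often.

Each member's transition state is the exo one; the endo paths are not compared here.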